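Start with what is drawn. In `C[C:4](=[O:10])[C:5](C1CCC1)=[C:8]=[O:9]`, C4 carries a methyl group and holds O10 as a carbonyl oxygen. C5 carries the cyclobutyl ring and stands between C4 and C8. C8 is the central ketene carbon, doubly bonded to both C5 and O9. The partner is propyne, `C[C:6]#[CH:1]`. C1 carries a hydrogen and C6 carries the methyl group, so the alkyne has a bare end and a substituted end.

Two new bonds must form, one from O10 and one from C8, and the alkyne can add in two ways. One path is drawn as `C[C:4](=[O:10])[C:5](C1CCC1)=[C:8]=[O:9].C[C:6]#[CH:1]>>C[c:4]1[o:10][cH:1][c:6](C)[c:8](=[O:9])[c:5]1C1CCC1`. There O10-C1 forms and C8-C6 forms. The methyl-bearing alkyne carbon ends up on the ketene carbon, and the product is `Cc1occ(C)c(=O)c1C1CCC1`. The other path is drawn as `C[C:4](=[O:10])[C:5](C1CCC1)=[C:8]=[O:9].C[C:6]#[CH:1]>>C[c:4]1[o:10][c:6](C)[cH:1][c:8](=[O:9])[c:5]1C1CCC1`. There O10-C6 forms and C8-C1 forms. The methyl-bearing alkyne carbon ends up on the acyl oxygen, and the product is `Cc1cc(=O)c(C2CCC2)c(C)o1`. Each product as drawn has a six-membered ring holding one oxygen. The two products differ in where the methyl group from the alkyne stands on that ring: next to the ring oxygen or next to the ring carbonyl.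

A chemist would ask next which way round the alkyne should go. The forecaster reasoned that C8 would be the strongly electrophilic end of the reacting unit and that O10 would be the nucleophilic end. It reasoned that the choice of path would depend on which alkyne carbon attacks C8 better. The forecaster argued that the methyl group would push electron density along the triple bond and make C1 the more nucleophilic carbon. Attack from C1 should leave positive character on C6, next to the methyl group that should stabilise it. The forecaster thought that the cyclobutyl group on C5 would count against C6 with its methyl group at C8, and that O10 would take C6 without cost. The forecaster expected that the path with C6 on O10 and C1 on C8 would have the lower barrier. It judged that the gap would be clear, with a single methyl group as the limit on its size.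

Unless something else is named, an energy here is an electronic energy at ωB97M-V/def2-TZVP on geometries from B3LYP-D3(BJ)/def2-SVP in the gas phase, and a barrier is counted from the separated molecules. Concerning the two barriers, the blind forecast that the substituted carbon at acyl oxygen path would have the lower barrier holds: the barrier in electronic energy above the separated molecules at ωB97M-V/def2-TZVP//B3LYP-D3(BJ)/def2-SVP in the gas phase on the substituted carbon at acyl oxygen path, 22.1 kcal/mol, is lower than that on the substituted carbon at ketene carbon path, 26.4 kcal/mol. The blind forecast of 3.5 kcal/mol for the gap by which the substituted carbon at acyl oxygen path would lie below the other, both barriers taken in electronic energy above the separated molecules at ωB97M-V/def2-TZVP//B3LYP-D3(BJ)/def2-SVP in the gas phase, came out 0.8 kcal/mol too small, which counts as a hit.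

Now for the transition states themselves. For the bonds and charges that come next, by bond order is meant the Wiberg bond order in the IAO basis, by charge the IAO charge, at B3LYP-D3(BJ)/def2-SVP. Take the new bonds on the path that puts the substituted carbon at the ketene carbon. O10-C1 has covered 18% of the way to its product bond order at the transition state of the substituted carbon at ketene carbon path, and C8-C6 has covered 32% of the way to its product bond order. Then the new bonds on the other path. O10-C6 has covered 11% of the way to its product bond order at the transition state of the substituted carbon at acyl oxygen path, and C8-C1 has covered 36% of the way to its product bond order. At the transition state of the substituted carbon at acyl oxygen path, C8-C1 is further along than O10-C6. As for the position of the saddle point along each path, the transition state is early in both paths.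

What about the two alkyne carbons? On the path with the substituted carbon at the ketene carbon they carry a charge of -0.07 e on C1 at the transition state of the substituted carbon at ketene carbon path and a charge of -0.06 e on C6. On the path with the substituted carbon at the acyl oxygen they carry a charge of 0.14 e on C6 at the transition state of the substituted carbon at acyl oxygen path and a charge of -0.25 e on C1. Turning to the two ends of the ketene partner, the charge on O10 at the transition state of the substituted carbon at ketene carbon path, -0.44 e, is more positive than that at the transition state of the substituted carbon at acyl oxygen path, -0.47 e. At the other end, the charge on C8 at the transition state of the substituted carbon at ketene carbon path, 0.42 e, and that at the transition state of the substituted carbon at acyl oxygen path, 0.42 e, are about the same.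

Now the two barriers go side by side. The barrier in electronic energy above the separated molecules at ωB97M-V/def2-TZVP//B3LYP-D3(BJ)/def2-SVP in the gas phase of the substituted carbon at acyl oxygen path lies 4.3 kcal/mol below that of the substituted carbon at ketene carbon path. The substituted carbon at acyl oxygen path is favoured over the substituted carbon at ketene carbon path, of the paths computed.

Past the saddle points lie the two products. The reaction energy in electronic energy between the separate, relaxed molecules of the two sides at ωB97M-V/def2-TZVP//B3LYP-D3(BJ)/def2-SVP in the gas phase on the substituted carbon at ketene carbon path, -56.5 kcal/mol, is higher than that on the substituted carbon at acyl oxygen path, -58.4 kcal/mol.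

One last comparison concerns the method that supplied the geometries. The barrier in electronic energy above the separated molecules at B3LYP-D3(BJ)/def2-SVP in the gas phase on the substituted carbon at ketene carbon path, 19.7 kcal/mol, is higher than that on the substituted carbon at acyl oxygen path, 15.8 kcal/mol.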